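In `C[C:2](CO)=[CH2:7].N#Cc1cccc([C:6](=[O:9])[O:10][OH:8])c1>>C[C@@:2]1(CO)[CH2:7][O:8]1.N#Cc1cccc([C:6]([OH:9])=[O:10])c1`, the bonds to be made are C7-O8, C2-O8 and H8-O9, and the bonds to be broken are O8-H8 and O8-O10.

The step drawn here, read from left to right, is an epoxidation of an alkene by a peracid (the Prilezhaev reaction).

The alkene is `[CH2:7]=[C:2](C)CO`, and C2 and C7 are its doubly bonded carbons. C7 is a terminal methylene carrying two hydrogens. C2 bears a methyl group and a hydroxymethyl group, which places the hydroxyl oxygen one carbon away from the double bond. The peracid is `N#Cc1cccc([C:6](=[O:9])[O:10][OH:8])c1`, a benzene ring with two substituents meta to each other: a cyano group and the peroxy acid group. Within the peroxy acid group, C6 is attached to the ring, carries O9 as its carbonyl oxygen and is singly bonded to O10. O10 is joined to O8, the terminal oxygen of the chain, and O8 bears H8. The oxygen that passes to the alkene is O8, and the hydrogen it carries passes to O9. C7-C2 drops to a single bond.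

The epoxide `C[C@@:2]1(CO)[CH2:7][O:8]1` has a three-membered ring of two carbons and one oxygen. In this product C2 is a stereocentre, drawn with one configuration, and C7 is a ring methylene. In the carboxylic acid `N#Cc1cccc([C:6](=[O:10])[OH:9])c1`, C6-O9 drops to a single bond and O10-C6 rises to a double bond, so the carbonyl oxygen is O10, where it was O9 in the peracid.

Electronic energies in the gas phase are used throughout; both levels are run on one set of geometries, from B3LYP-D3(BJ)/def2-SVP; a reaction energy is the difference between the separate, relaxed molecules of the two sides.

For this step the calculation gives a reaction energy of -53.8 kcal/mol at B3LYP-D3(BJ)/def2-SVP and of -50.1 kcal/mol at B3LYP-D3(BJ)/def2-TZVP; that is a shift of +3.7 kcal/mol.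

In this class, with 503 steps counted, the same change of level shifts the reaction energy by +2.8 kcal/mol in the median, by +2.3 kcal/mol to +3.4 kcal/mol in eight of ten; this step is among those counted and lies over that span.

Given a further step of the class, the class's rule gives that step's reaction energy at B3LYP-D3(BJ)/def2-TZVP as the one at B3LYP-D3(BJ)/def2-SVP plus 2.8 kcal/mol, with a margin of 0.6 kcal/mol, as far as that span reaches from the median; what the margin covers is the shift's spread among the counted steps, not the error of either level.

Worked on this step, -53.8 kcal/mol plus 2.8 kcal/mol makes -51.0 kcal/mol; the calculation at B3LYP-D3(BJ)/def2-TZVP has -50.1 kcal/mol, 0.9 kcal/mol away, outside the margin.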